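Reading the groups on the reacting atoms straight off the drawing: `CC(C)(c1ccc(Br)cc1)[C:3]#[CH:7].C[S:5][OH:9]>>CC(C)(c1ccc(Br)cc1)[C:3](=[CH2:7])[S@:5](C)=[O:9]`. The step drawn here, read from left to right, is a syn addition of a sulfenic acid to an alkyne over five centres, giving the vinyl sulfoxide. The alkyne is `[CH:7]#[C:3]C(C)(C)c1ccc(Br)cc1`, and it is a terminal one. Its end carbon, C7, carries one hydrogen. Its inner carbon, C3, is joined to a carbon that holds two methyl groups and a para-bromophenyl group. The acid is `C[S:5][OH:9]`: S5 carries a methyl group and is joined to O9, and O9 carries H9. On the sulfur side, C3-S5 forms, which ties S5 to the inner alkyne carbon, the one with the substituent. On the hydrogen side, O9-H9 breaks and C7-H9 forms: H9 passes from O9 to the end carbon C7. C7-C3 is drawn triple in the alkyne and double in the product, `[CH2:7]=[C:3]([S@:5](C)=[O:9])C(C)(C)c1ccc(Br)cc1`. The sulfur-oxygen bond is drawn single in the acid and double in the product. In that product, C3 bears S5 and the carbon with the two methyl groups and the aryl group, while C7 is a methylene end, with the former H9 as one of its two hydrogens. S5 is bonded to its methyl group, O9 and C3, and the product is drawn with one defined configuration at sulfur. Nothing was optimised in a solvent model: the gas-phase geometries are kept, and the energy in such a model is computed on them as they are; each barrier stands above the separated molecules; every barrier here is an electronic energy at B3LYP-D3(BJ)/def2-SVP. This step's barrier is 3.8 kcal/mol in the gas phase and 6.9 kcal/mol in a conductor-like polarizable continuum model of acetonitrile; the shift with the change of medium is +3.1 kcal/mol. Among the steps counted for the class, 338 in all, eight of ten shifts lie from +2.3 kcal/mol to +3.7 kcal/mol, around a median of +3.0 kcal/mol; this step is one of the counted; it lies within that span. Where a further step of this class comes in, the estimate of the barrier in the conductor-like model of acetonitrile is the value in the gas phase plus 3.0 kcal/mol, in most cases within 0.7 kcal/mol, the span's greatest distance from the median; the margin takes up the spread of the shift: how near a continuum model comes to a real solvent is another matter. Worked through for this step, 3.8 kcal/mol plus 3.0 kcal/mol equals 6.8 kcal/mol; the calculation in the conductor-like model of acetonitrile gives 6.9 kcal/mol, so that 0.1 kcal/mol lies between the two, inside the margin; the barrier in the gas phase, left as it is, lies 3.1 kcal/mol from the value computed in the conductor-like model of acetonitrile.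

How often such an estimate holds was counted on some computed cases of the class; for further cases it may hold less often.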